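The bonds to track stand in `CC(=O)OC[C:6]#[N+:2][N-:8]/[C:4](C)=[N:5]/c1ccccc1>>CC(=O)OC[c:6]1[n:2][n:8][c:4](C)[n:5]1-c1ccccc1`. C6-N5 is the one new bond, and nothing drawn breaks. N8-C4 gains double-bond character, and C4-N5 drops to a single bond. C6-N2 starts as a triple bond between a carbon and the positive nitrogen, and it ends inside the ring. The reactant is an open chain with the acetoxymethyl group on C6, the methyl group on C4 and the phenyl group on N5, and it carries formal charges on N2 and N8. The product carries a five-membered ring and no formal charges.

The step drawn here, read from left to right, is a ring closure of an N-imidoyl nitrile imine to a 4H-1,2,4-triazole.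

What remains open can be put as three questions. How high is the climb to the saddle point where C6-N5 closes? How does that height read from one kind of energy to the next? And from which point on the path is it counted?

For the numbers that come, energies are given in electronic energy at ωB97M-V/def2-TZVP//B3LYP-D3(BJ)/def2-SVP in the gas phase and a barrier is counted from the reactant at its lowest located minimum, unless something else is named. The calculation gives the step a 2.3 kcal/mol barrier at ωB97M-V/def2-TZVP//B3LYP-D3(BJ)/def2-SVP in the gas phase, in electronic energy, above the reactant at its lowest located minimum.

Now for the other kinds of energy, one at a time. Next in line comes a 1.8 kcal/mol barrier at ωB97M-V/def2-TZVP//B3LYP-D3(BJ)/def2-SVP in the gas phase, in electronic energy with zero-point energy, above the reactant at its lowest located minimum. The following stop is a 1.4 kcal/mol barrier at ωB97M-V/def2-TZVP//B3LYP-D3(BJ)/def2-SVP in the gas phase, in enthalpy, above the reactant at its lowest located minimum. At the level used for the geometry, the barrier, counted from the reactant at its lowest located minimum, moves by 0.9 kcal/mol when enthalpy takes the place of electronic energy at B3LYP-D3(BJ)/def2-SVP in the gas phase: the two values count as about the same.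

Free energy brings two further choices, the treatment of the low modes and the standard state. The harmonic treatment yields a 2.7 kcal/mol barrier at ωB97M-V/def2-TZVP//B3LYP-D3(BJ)/def2-SVP in the gas phase, in free energy (harmonic, 1 atm), above the reactant at its lowest located minimum. With the low modes handled after Grimme, the step has a 2.3 kcal/mol barrier at ωB97M-V/def2-TZVP//B3LYP-D3(BJ)/def2-SVP in the gas phase, in free energy (low modes after Grimme, 1 atm), above the reactant at its lowest located minimum.

The standard state says at which concentration of dissolved molecules, or which pressure of gas, a free energy is quoted. Moving to the concentration standard, the harmonic treatment yields a 2.7 kcal/mol barrier at ωB97M-V/def2-TZVP//B3LYP-D3(BJ)/def2-SVP in the gas phase, in free energy (harmonic, 1 M), above the reactant at its lowest located minimum. The same standard with the Grimme treatment gives a 2.3 kcal/mol barrier at ωB97M-V/def2-TZVP//B3LYP-D3(BJ)/def2-SVP in the gas phase, in free energy (low modes after Grimme, 1 M), above the reactant at its lowest located minimum.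

That leaves the starting point of the count. The minimum at the reactant end of the path is a zero of its own, and the climb from it comes out as a 2.3 kcal/mol barrier at ωB97M-V/def2-TZVP//B3LYP-D3(BJ)/def2-SVP in the gas phase, in electronic energy, above the minimum at the reactant end of the path.

Where does the step lead? The step has a reaction energy of -55.7 kcal/mol at B3LYP-D3(BJ)/def2-SVP in the gas phase, in electronic energy, between the minima at the two ends of the path. It also shows a reaction energy of -64.7 kcal/mol at ωB97M-V/def2-TZVP//B3LYP-D3(BJ)/def2-SVP in the gas phase, in electronic energy, between the minima at the two ends of the path.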